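In `C[Si](C)(C)CC[CH2:8][N+:7]#[C-:3]>>C[Si](C)(C)CC[CH2:8][C:3]#[N:7]`, C8-C3 forms and C8-N7 breaks. The step drawn here, read from left to right, is a rearrangement of an isocyanide to a nitrile.

Start with the left side. The reactant, `[C-:3]#[N+:7][CH2:8]CC[Si](C)(C)C`, is an isocyanide on a straight chain of three carbons. Its reacting end is the pair N7 and C3, joined by a triple bond. N7 carries the formal positive charge and C3 the formal negative charge. N7 has two neighbours, C8 and C3, while C3 has N7 as its one neighbour and ends the molecule. C8 is a methylene carbon with two hydrogens, and it is the carbon of the chain that is bonded to N7.

Now walk down the chain from C8. Next to C8 stands a second methylene carbon, then a third, and the third is bonded to silicon. The silicon atom bears three methyl groups, so the other end of the molecule is a trimethylsilyl group. Two carbons lie between C8 and the silicon atom. C8 itself bears the two hydrogens, the chain and N7, and it has no branch.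

The right side is `C[Si](C)(C)CC[CH2:8][C:3]#[N:7]`, a nitrile with the same chain and the same trimethylsilyl group. Here C8 is bonded to C3, and N7 is the atom that ends the molecule, with C3 as its one neighbour. C3 and N7 are joined by a triple bond on this side too. The formal charges of the left side are gone.

So the account of the step is short. C8-N7 breaks and C8-C3 forms, and C8 changes partner from one end of the pair to the other. One bond forms and one breaks. The two sides are isomers, with the same atoms in both drawings. The two other methylene carbons, the silicon atom and its three methyl groups have the same neighbours on both sides, and C8 keeps its two hydrogens and its link to the chain.

A bond's progress is the share made of its change in Wiberg bond order from end to end of the path; the energies, electronic, in the gas phase, at B3LYP-D3(BJ)/def2-SVP, count from the minimum at the reactant end of the path. 43.1 kcal/mol is the barrier, -20.0 kcal/mol the reaction energy. The saddle point has C8-C3 at 1.81 Å (bond order 0.53) and C8-N7 at 1.87 Å (bond order 0.44). 53%: so far, on the mean, the two forming and breaking bonds have come at the saddle point; over 195 steps of the class, computed alike, the median is 61%, and the middle eight tenths run from 53% to 62%: this step lies at the lower edge of that span, within a point of its end. Three classes, computed alike and ordered by their median reaction energies, each with that median and, behind it, the median of how far the bonds have come at its saddle points: a 1,3-dipolar cycloaddition of a nitrile oxide to an alkyne, 118 steps: -76.2 kcal/mol, 18%; this step's class, 195 steps: -19.3 kcal/mol, 61%; a loss of dihydrogen from a five-membered ring (a 1,4-elimination across the ring), 128 steps: +10.1 kcal/mol, 47%. Within 8 points of the median of this step's class: there lie eight of ten or more of its steps, and so much a next step of the class has to allow for.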